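The forecaster thought at once of a hydrogen hopping from one carbon to its neighbour. The starting material is `C=C(C)[CH:9](O)[C-:3]=[NH2+:7]` and the product is `C=C(C)/[C:9](O)=[CH:3]/[NH2:7]`. As drawn, C3 carries a formal negative charge and a double bond to the positively charged N7. Next to it sits C9, which holds H9, a hydroxyl group and an isopropenyl group. In the step the C9-H9 bond breaks and the C3-H9 bond forms. In the drawing C9-C3 rises to a double bond, and N7-C3 drops to a single bond. The three reacting atoms C3, H9 and C9 make up a three-membered ring at the saddle point.

The forecaster reasoned that C3 should behave as a carbene carbon whose empty orbital is filled by the amino nitrogen. It reasoned that H9 would move with its bonding pair into that orbital. Such shifts were expected to be easy for a plain carbene. The forecaster argued that the nitrogen's support of C3 would have to be given up in part as the new bond to hydrogen forms, and that this should push the barrier up. The forecaster held that the hydroxyl and isopropenyl groups on C9 would steady positive character there, and that they should help the hydrogen on its way. From these two pulls it guessed its barrier. The forecaster judged that the step would release a great deal of energy, since a carbene would become a conjugated alkene with two donating groups. The forecaster concluded that the transition state should therefore come before the midpoint of the path. It expected the old bond to hydrogen to be only moderately stretched and the new one to be still long, with H9 bridging the two carbons.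

Now to what the calculation finds for the geometry. H9 starts with C9-H9 at 1.11 Å at the reactant end of the path. The saddle point that the calculation locates shows 1.34 Å for C3-H9 and 1.35 Å for C9-H9 at the transition state, and it carries a single imaginary frequency of 1256i cm-1. Once the hydrogen has arrived, the calculation gives C3-H9 at 1.09 Å at the product end of the path. As for the course of the reaction, the path has a single stage.

How far have the bonds changed at the top? A word on the bookkeeping: the charges are IAO charges and the bond orders are of Wiberg's kind, in the IAO basis, at B3LYP-D3(BJ)/def2-SVP. For the bonds to hydrogen the calculation gives a C3-H9 bond order of 0.44 at the transition state and a C9-H9 bond order of 0.42. The heavy-atom frame shows a C9-C3 bond order of 1.30 and an N7-C3 bond order of 1.35. By the calculation's count, the two forming and breaking bonds have made 49% of their change in bond order on average. The calculation also gives a synchronicity of 0.92 at the transition state. The charges speak to the hydrogen and its two carbons. On the migrating atom the calculation puts 0.13 e on H9 at the reactant end of the path, and then 0.18 e on H9 at the transition state. The carbon that gives up the hydrogen carries 0.15 e on C9, and the one that receives it -0.24 e on C3.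

What does the hop cost? For the energies, barriers are counted from the minimum at the reactant end of the path; unless something else is named they are given in electronic energy, in the gas phase, at ωB97M-V/def2-TZVP//B3LYP-D3(BJ)/def2-SVP. By the calculation, the same saddle point gives a barrier in electronic energy above the minimum at the reactant end of the path in the gas phase of 21.2 kcal/mol at B3LYP-D3(BJ)/def2-SVP, 22.2 kcal/mol at M06-2X/def2-TZVP and 23.0 kcal/mol at ωB97M-V/def2-TZVP. For the whole step the calculation gives a reaction energy of -33.3 kcal/mol in electronic energy between the minima at the two ends of the path at ωB97M-V/def2-TZVP//B3LYP-D3(BJ)/def2-SVP in the gas phase.

That leaves the four guesses to be set against these numbers, one at a time. On the height of the climb, the blind forecast of 22.0 kcal/mol for the barrier in electronic energy above the minimum at the reactant end of the path at ωB97M-V/def2-TZVP//B3LYP-D3(BJ)/def2-SVP in the gas phase came out 1.0 kcal/mol too low, which counts as a hit. On the new bond to hydrogen, the blind forecast of 1.40 Å for C3-H9 at the transition state came out 0.06 Å too long, which counts as a hit. On the old bond to hydrogen, the forecast of 1.28 Å for C9-H9 came out 0.07 Å too short, which counts as a hit. On where the saddle point lies along the path, the blind forecast that the transition state would be early does not hold: the transition state is central.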